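Look at the board with me: `FC(F)(F)[C@](c1[nH]c2cc(c(cc2n1)Cl)Cl)(O)C[C:2]#[CH:8].C1(CCCCC1)[N:6]=[N+:7]=[N-:3]>>c12[nH]c([C@](O)(C(F)(F)F)C[c:2]3[n:6]([n:7][n:3][cH:8]3)C3CCCCC3)nc1cc(c(Cl)c2)Cl`. The forecaster thought that this alkyne would behave like an ordinary unactivated one. Where do the trifluoromethyl and benzimidazole groups sit? Both stand on the carbinol carbon, and a methylene group lies between that carbon and C2. The forecaster reasoned that this spacer would leave those groups only a weak inductive effect on the alkyne.

Now read the labels with me. C8 is the terminal alkyne carbon, with its hydrogen, and C2 carries the methylene group. N6 carries the cyclohexyl ring, and N3 is the terminal nitrogen of the azide. C8-N3 and C2-N6 are the two bonds that form. The forecaster had the drawings, the bonds that change, the method and the questions, but no number.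

How high should the barrier be? The forecaster expected the cost of bending both partners to set it. The azide would have to bend strongly, and the alkyne would have to lose linearity before much bonding was repaid. The forecaster assumed that some attraction between the partners would be lost as they reorganised. Contact between the cyclohexyl group and the substituted alkyne carbon should add a little more.

And the transition state? The forecaster reasoned that the bond to the substituted nitrogen would tend to be the shorter one, and it thought that contact between the cyclohexyl group and the propargylic substituent would stretch C2-N6. It concluded that C2-N6 would stay slightly shorter than C8-N3.

Now you can turn to the calculation.

This is a cycloaddition of an azide to a terminal alkyne that gives the 1,5-triazole.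

The neural network potential OrbMol v2 gave the coordinates and energies. The potential was trained to match ωB97M-V/def2-TZVPD. A small network taught on related steps at the potential's target DFT level corrected geometries and energies alike.

The measure is gas-phase electronic energy, from the complex of both partners.

So how high is the climb? The calculation arrives at an activation barrier of 24.5 kcal/mol. The blind guess of 25.0 kcal/mol for the barrier lies 0.5 kcal/mol over the calculated value. The start is one located arrangement of the partners, in one conformer, which need not be the lowest.

How much energy separates the two sides of the step? Here you find a reaction energy of -65.6 kcal/mol between the path's two minima.

What do the changing bonds look like at the transition state? GFN2-xTB yielded charges and Wiberg bond orders. The two new contacts show C8-N3 with a bond order of 0.30 in the transition state and C2-N6 with a bond order of 0.23. In the alkyne and the azide, the old multiple bonds show C8-C2 with a bond order of 2.57 and N7-N3 with a bond order of 2.08.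

And the distances? In the product, the two new bonds show C8-N3 of length 1.35 Å at the end of the path and a C2-N6 distance of 1.36 Å at the path's product end. Look at the saddle point again, where the optimised structure has C8-N3 measuring 2.09 Å in the transition structure. The forecast of 2.18 Å for C8-N3 is 0.09 Å longer than the calculated value. Now put the other new bond beside it: C2-N6 at the saddle, 2.19 Å, is longer than C8-N3, 2.09 Å. So the forecaster's guess that C2-N6 would be the shorter of the two did not hold. The blind forecast of 2.12 Å for C2-N6 at the saddle is 0.07 Å shorter than the calculated value. Not drawn is a hydrogen bond at the start and at the transition state, from a hydroxyl hydrogen of the substrate to N6.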